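Same starting structures, two paths. The reaction as drawn is `C1CC12[CH:3]=[CH:4][CH:6]=[CH:1]2.C1CC1[CH:8]=[S:2]>>C1CC1[C@H:8]1[C@H:3]2C3(CC3)[C@H:1]([CH:6]=[CH:4]2)[S:2]1`, and I take that as the exo path. The endo path starts from the same pair and ends in `C1=C[C@H]2S[C@@H](C3CC3)[C@@H]1C21CC1`, where the exo path ends in `C1=C[C@H]2[C@H](C3CC3)S[C@@H]1C21CC1`. The bonds made are the same on both. Only the name differs, and the arrangement in space of the product.

I read the diene atom by atom: `C1CC12[CH:3]=[CH:4][CH:6]=[CH:1]2`. It is a five-membered ring. C3 and C4 share a double bond, and C6 and C1 share another. C4-C6 is the single bond between them. The fifth ring atom stands between C3 and C1. That atom is a spiro carbon, and it also belongs to a three-membered ring. The ends of the diene are C3 and C1.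

Now the dienophile: `C1CC1[CH:8]=[S:2]`. Its reacting bond is the carbon-sulfur double bond C8-S2. C8 carries a cyclopropyl group. S2 has C8 as its one neighbour. The cyclopropyl group is the group that the names exo and endo refer to.

What must change? I commit to the list. Two bonds form. C3-C8 forms. C1-S2 forms. C8-S2 drops to a single bond. C3-C4 drops to a single bond. C6-C1 drops to a single bond as well. C4-C6 rises to a double bond.

I walk round the new ring in the product: C3, C4, C6, C1, S2, C8, and back to C3. I count six atoms. The spiro carbon now bridges C3 and C1, and its three-membered ring stays on it. The product is bicyclic, with one carbon-carbon double bond left, at C4-C6.

The bond list is the same for exo and endo, and it tells me nothing about which path comes first. At each transition state the reacting atoms form a ring of six atoms. I have three open questions. How far along is each transition state? How high is each barrier? And what differs between the two saddle points?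

I need my yardstick for the bonds before I go on. The bond orders are of Wiberg's kind, in the IAO basis and the charges are IAO charges, at B3LYP-D3(BJ)/def2-SVP.

I take the position on the path. How far has each path come at its saddle point? The transition state is early in both paths.

Next I turn to the heights, and I fix my convention for them. Unless the sentence names something else, read every energy as electronic energy at ωB97M-V/def2-TZVP on geometries from B3LYP-D3(BJ)/def2-SVP in the gas phase and every barrier as measured from the separated molecules.

I put exo and endo side by side. Which has the smaller barrier, and by how much? Going from the exo path to the endo path lowers the barrier in electronic energy above the separated molecules at ωB97M-V/def2-TZVP//B3LYP-D3(BJ)/def2-SVP in the gas phase by 1.5 kcal/mol, from 10.1 kcal/mol to 8.6 kcal/mol.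

I can commit on the fork now. The endo path is favoured over the exo path, of the paths computed.

What sets the two saddle points apart? I go through the reacting atoms one at a time. I check the progress of the forming bonds, then the charges on the four atoms at their ends, then the synchronicity. The two paths are about the same in the mean share of their change in bond order that the two forming bonds have made, the charge on C3, the charge on C1, the charge on C8, the charge on S2 and the synchronicity, all at the transition state.

I move on to the end of each path, the two bicyclic products. How do their energies compare? The reaction energy in electronic energy between the separate, relaxed molecules of the two sides at ωB97M-V/def2-TZVP//B3LYP-D3(BJ)/def2-SVP in the gas phase on the exo path, -26.6 kcal/mol, and that on the endo path, -27.1 kcal/mol, are about the same.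

One step remains for me: I look at how far the gap hangs on the level. The barrier in electronic energy above the separated molecules at B3LYP-D3(BJ)/def2-SVP in the gas phase on the exo path, 5.0 kcal/mol, is higher than that on the endo path, 3.6 kcal/mol.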